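Start with what the drawing settles: `FC(F)(F)[C:6]#[N+:2][S-:3].C[C:4](c1c(F)c(F)c(F)c(F)c1F)=[O:9]>>C[C@@:4]1(c2c(F)c(F)c(F)c(F)c2F)[S:3][N:2]=[C:6](C(F)(F)F)[O:9]1`. On the left, C6 carries a trifluoromethyl group and is triply bonded to N2, which bears a formal positive charge. N2 is bonded in turn to S3, which bears a formal negative charge. In the second molecule, C4 is the carbonyl carbon, double-bonded to O9, and it carries a methyl group and a benzene ring with five fluorine atoms. On the right stand two new bonds, C6-O9 and S3-C4. O9-C4 drops to a single bond, and C6-N2, drawn triple on the left, is drawn double on the right. The product holds a five-membered ring of two carbons, one oxygen, one nitrogen and one sulfur.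

As drawn, from left to right, this step is a 1,3-dipolar cycloaddition of a nitrile sulfide to a carbonyl group.

The drawing stops there. What has to be known next is how high the saddle point stands. And is that height one number, or several? Any number needs its terms stated, and here they are the setting, unless another is named: electronic energy, ωB97M-V/def2-TZVP//B3LYP-D3(BJ)/def2-SVP, the gas phase, with a barrier measured from the separated molecules.

On those terms the calculation finds a barrier of 4.9 kcal/mol in electronic energy above the separated molecules at ωB97M-V/def2-TZVP//B3LYP-D3(BJ)/def2-SVP in the gas phase. A sceptic asks what the vibrations do to that figure. With zero-point energy counted, the value is a barrier of 5.7 kcal/mol in electronic energy with zero-point energy above the separated molecules at ωB97M-V/def2-TZVP//B3LYP-D3(BJ)/def2-SVP in the gas phase. Enthalpy brings a barrier of 5.3 kcal/mol in enthalpy above the separated molecules at ωB97M-V/def2-TZVP//B3LYP-D3(BJ)/def2-SVP in the gas phase. And what of free energy, the kind a rate depends on? Here the computed value is a barrier of 19.1 kcal/mol in free energy (harmonic, 1 atm) above the separated molecules at ωB97M-V/def2-TZVP//B3LYP-D3(BJ)/def2-SVP in the gas phase.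

How much of that hangs on the treatment of the low modes? The alternative treatment gives a barrier of 19.8 kcal/mol in free energy (low modes after Grimme, 1 atm) above the separated molecules at ωB97M-V/def2-TZVP//B3LYP-D3(BJ)/def2-SVP in the gas phase.

One choice remains open: the reference state. The standard state of a free energy for dissolved species is the reference concentration at which each species is counted, a molar concentration in place of a pressure. On that reference the harmonic treatment gives a barrier of 17.2 kcal/mol in free energy (harmonic, 1 M) above the separated molecules at ωB97M-V/def2-TZVP//B3LYP-D3(BJ)/def2-SVP in the gas phase. The low-mode treatment on the same reference gives a barrier of 17.9 kcal/mol in free energy (low modes after Grimme, 1 M) above the separated molecules at ωB97M-V/def2-TZVP//B3LYP-D3(BJ)/def2-SVP in the gas phase.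

Where does the step lead? The geometry level gives a reaction energy of -25.1 kcal/mol in electronic energy between the minima at the two ends of the path at B3LYP-D3(BJ)/def2-SVP in the gas phase. The path ends with a reaction energy of -35.7 kcal/mol in electronic energy between the minima at the two ends of the path at ωB97M-V/def2-TZVP//B3LYP-D3(BJ)/def2-SVP in the gas phase.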